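`CC(C(N)=O)[CH:5]([OH:7])[C:2](N)=O`

Look at the carbon labelled C5: it carries a hydrogen, H5, a hydroxyl oxygen, O7, the carbonyl carbon C2 of a primary amide group, and a neighbouring carbon that bears a methyl group, a hydrogen and a second primary amide group: `CC(C(N)=O)[CH:5]([OH:7])[C:2](N)=O>>[H]/[O+:7]=[C-:5]\C(C)C(N)=O.N[CH:2]=O`. The steps of its class are taken from two public data sets and computed anew: those in which the same pattern of bonds between the same elements forms, breaks and changes in order.

The reactant is one molecule, a four-carbon chain with a primary amide group at each end; of its two inner carbons, C5 holds the hydroxyl group and the other holds the methyl group. Two molecules come out of this step. At C5 two bonds are lost: C5-H5 breaks and C5-C2 breaks. One new bond appears at the amide carbon: C2-H5 forms. H5 therefore ends on C2, the carbon that keeps its amide nitrogen and its carbonyl oxygen throughout. This fragment comes away as formamide, with a hydrogen in place of the old link to the chain. C5-O7 rises to a double bond. In the other product, C5 now bears two neighbours, O7 and the carbon with the methyl group, and is drawn with a formal negative charge, while O7 still holds its own hydrogen and is drawn with a formal positive charge. The methyl group and the second amide group stay on their carbon as they were in the reactant. At the saddle point, C2, C5 and H5 form a three-membered ring, and C5-O7 lies outside that ring.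

On geometries from B3LYP-D3(BJ)/def2-SVP throughout: electronic energies in the gas phase, with barriers from the minimum at the reactant end of the path. 91.4 kcal/mol at M06-2X/def2-TZVP, 90.5 kcal/mol at ωB97M-V/def2-TZVP: this step's barrier moves by -0.9 kcal/mol between the two. That move has a median of -0.8 kcal/mol in its class (223 steps computed alike) and runs from -2.2 kcal/mol to -0.2 kcal/mol in eight of ten: this step lies inside that span. What to allow for on a next step of this class computed alike: 1.4 kcal/mol around the barrier at M06-2X/def2-TZVP with the class's median added, as in eight of ten or more of these steps. For this step the sum is 90.6 kcal/mol and the barrier at ωB97M-V/def2-TZVP 90.5 kcal/mol: 0.1 kcal/mol apart, within the allowance; without the median added the miss is 0.9 kcal/mol; this step is one of the 223 steps counted.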